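Question: for the loss of methanol from `C[O:7][C:5](=O)N[CH:4](C)C` to give `CC1(C)NC1=O` and `CO`, what would be forecast from the structures alone for the barrier, for the two heavy-atom distances at the saddle point and for its position on the path, and what does the calculation give?

The forecaster thought at once of a four-centre elimination. The drawn structures show what must happen. C4 carries two methyl groups, the nitrogen and H4. C5 is the carbonyl carbon, joined to the same nitrogen and to the methoxy oxygen O7. In the step the C4-H4 bond breaks and the C5-O7 bond breaks, while the O7-H4 bond forms and the C4-C5 bond forms. The new carbon-carbon bond closes a ring of three atoms made of C4, the nitrogen and C5, and the reacting atoms C4, H4, O7 and C5 form a ring of four atoms at the transition state.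

The forecaster reasoned that the hydrogen would have to pass through a badly bent arrangement in so small a ring. It reasoned that the carbon-carbon bond would have to close across a three-membered ring that is itself still forming. The forecaster judged that the carbon giving up its hydrogen should not be acidic and that the methoxy oxygen should be a poor base. The forecaster concluded that the transition state would gain nothing from polarity, and it expected a very high barrier for that reason. The forecaster held that the products would lie above the reactant, since an open carbamate would be traded for a small ring holding the carbonyl group. The forecaster inferred that the saddle point should look like the products, and it expected the carbon-carbon bond to be on its way to being made and the carbon-oxygen bond to be largely broken. Its guesses for the two distances would follow from that image.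

Now the calculation, geometry before energy. The saddle point shows lengths of 2.22 Å for C4-C5 and 1.03 Å for O7-H4 and 1.74 Å for C4-H4 and 2.22 Å for C5-O7 at the transition state. For reference, the starting carbamate has C5-O7 at 1.36 Å at the reactant end of the path, and the closed ring has C4-C5 at 1.47 Å at the product end of the path.

How far has each bond changed there? A word on definitions: charges are IAO charges and bond orders are Wiberg bond orders in the IAO basis, at B3LYP-D3(BJ)/def2-SVP. By this count C5-O7 has covered 81% of the way to its product bond order at the transition state, and C4-C5 has covered 17% of the way to its product bond order. For the hydrogen transfer, O7-H4 has covered 79% of the way to its product bond order and C4-H4 has covered 77% of the way to its product bond order. Over the whole set, on average the four forming and breaking bonds stand at 64% of their change in bond order. As for the sequence, along the path C4-C5 lags behind C5-O7, and the path runs in one stage.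

The charges tell where the electrons sit during the transfer. The calculation gives a charge of 0.02 e on C4 at the reactant end of the path and a charge of -0.37 e on O7. At the saddle point it gives a charge of -0.16 e on C4 at the transition state and a charge of -0.51 e on O7.

How high is the climb? On conventions, what follows is electronic energy at M06-2X/def2-TZVP on geometries from B3LYP-D3(BJ)/def2-SVP in the gas phase wherever nothing else is named, with each barrier counted from the minimum at the reactant end of the path. The calculation gives a barrier of 104.0 kcal/mol in electronic energy above the minimum at the reactant end of the path at M06-2X/def2-TZVP//B3LYP-D3(BJ)/def2-SVP in the gas phase. For the step as a whole it gives a reaction energy of 51.1 kcal/mol in electronic energy between the minima at the two ends of the path at M06-2X/def2-TZVP//B3LYP-D3(BJ)/def2-SVP in the gas phase.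

The verdicts, item by item. On the height: the blind forecast of 92.0 kcal/mol for the barrier in electronic energy above the minimum at the reactant end of the path at M06-2X/def2-TZVP//B3LYP-D3(BJ)/def2-SVP in the gas phase came out 12.0 kcal/mol too low. On the ring-closing distance: the blind forecast of 2.05 Å for C4-C5 at the transition state came out 0.17 Å too short. On the distance to the leaving oxygen: the forecast of 1.95 Å for C5-O7 came out 0.27 Å too short. On the position along the path: the blind forecast that the transition state would be late holds: the saddle point is late.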